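How high is the barrier of the step `COC(=O)C[N+:2](=[CH2:4])[O-:1].Clc1cccc([C:3]#[CH:5])c1>>COC(=O)C[N:2]1[CH2:4][C:3](c2cccc(Cl)c2)=[CH:5][O:1]1`, how long are its two forming bonds at the transition state, and how early or late does that state lie?

The forecaster could see the structures, the bonds that change, the level and the medium; it could see no number of the calculation. As drawn, from left to right, this step is a 1,3-dipolar cycloaddition of a nitrone to an alkyne. Partner A is `[CH2:4]=[N+:2]([O-:1])CC(=O)OC`, which bears O1, N2 and C4, and partner B is `[CH:5]#[C:3]c1cccc(Cl)c1`, which bears C3 and C5. In partner A, O1 sits on N2, which carries a formal positive charge, while O1 carries a formal negative one. N2 is double-bonded to the methylene end C4, and it also bears a methylene group joined to the methyl ester. Partner B ends in a triple bond between C3 and C5. C3 bears the ring with the chlorine in the meta position, and C5 bears one hydrogen. Two new bonds form, C4-C3 and O1-C5. C4-N2 drops to a single bond, and C3-C5 remains in the drawn product as a double bond. The drawn product holds a ring of five atoms.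

The forecaster mistook C4 for the more nucleophilic end of the dipole, which in a nitrone is the oxygen, O1. It reasoned that the aryl group should stabilise a developing partial charge at C3, and so took C3 for the better acceptor, probably wrongly, since in an aryl alkyne that is usually the terminal carbon, here C5. The forecaster expected C4-C3 to be the more advanced of the new bonds and O1-C5 to stay somewhat longer. For the barrier, the forecaster reasoned that a triple bond would be a stiff partner that must bend out of its linear geometry. The forecaster argued that conjugation with the aryl ring should lower the barrier modestly. The ester group should push it slightly upward, acting as a mild inductive withdrawing group. From these points the forecaster inferred a figure for the barrier. The forecaster concluded that the transition state should lie early, since both new bonds would still be long and the ring closure should release energy.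

Now the calculation, beginning with the energies. For all that comes next, the level is ωB97M-V/def2-TZVP//B3LYP-D3(BJ)/def2-SVP in the gas phase, the energies are given in enthalpy and a barrier is counted from the separated molecules, unless something else is named. The path has a single stage, and its saddle point has a single imaginary frequency of 416i cm-1. For the step as a whole the calculation gives a -50.6 kcal/mol reaction energy between the separate, relaxed molecules of the two sides, in enthalpy at ωB97M-V/def2-TZVP//B3LYP-D3(BJ)/def2-SVP in the gas phase. With the saddle point and the minima on both sides kept as optimised at B3LYP-D3(BJ)/def2-SVP, the barrier in enthalpy above the separated molecules in the gas phase comes to 5.6 kcal/mol at B3LYP-D3(BJ)/def2-SVP, 10.7 kcal/mol at M06-2X/6-311+G(d,p), 12.6 kcal/mol at M06-2X/def2-TZVP, 12.0 kcal/mol at ωB97X-D/6-311+G(d,p) and 11.5 kcal/mol at ωB97M-V/def2-TZVP. The blind forecast of 16.0 kcal/mol for the barrier in enthalpy above the separated molecules at ωB97M-V/def2-TZVP//B3LYP-D3(BJ)/def2-SVP in the gas phase was 4.5 kcal/mol too high.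

Next comes the geometry of the saddle point. The optimised structure has C4-C3 measuring 2.27 Å at the transition state. The forecast of 2.20 Å for C4-C3 was 0.07 Å too short, which counts as a hit. For the carbon-oxygen bond the same structure shows O1-C5 measuring 2.04 Å. The forecast of 2.35 Å for O1-C5 was 0.31 Å too long. The product end of the path has C4-C3 measuring 1.52 Å at the product end of the path and O1-C5 measuring 1.35 Å.

How far have the bonds come? By bond order is meant the Wiberg bond order in the IAO basis, by charge the IAO charge, at B3LYP-D3(BJ)/def2-SVP. The new bonds stand at a C4-C3 bond order of 0.30 at the transition state and an O1-C5 bond order of 0.35. Beside them the same structure has a C4-N2 bond order of 1.42, a C3-C5 bond order of 2.45 and an N2-O1 bond order of 1.22. C4-C3 has covered 30% of the way to its product bond order, and O1-C5 has covered 31% of the way to its product bond order. At the transition state, O1-C5 and C4-C3 are about equally far along, with a synchronicity of 0.99 at the transition state. The two forming bonds have made 30% of their change in bond order on average at the transition state. The blind forecast that the transition state would be early holds: the transition state is early.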